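Consider the rearrangement `[H]/N=[C:6](\C[CH:8]=[O:5])[C:3](=O)O>>[H]/N=[C:6]1\C[CH:8]1[O:5][C:3](=O)O`, in which an open chain with an imine, an aldehyde and a carboxylic acid group becomes a three-membered carbon ring that carries a carbonic acid monoester. How high is the barrier, and which of the two new bonds, C6-C8 or C3-O5, is further along at the transition state? Unless something else is named, an energy here is an electronic energy at B3LYP-D3/TZVP in the gas phase, and a barrier is counted from the reactant as the data set optimised it on its own. The saddle point and the energies, at B3LYP-D3/TZVP, come from the RGD1 data set, which assigned the saddle point to this reaction with a trained classifier and reports no path followed from it at a DFT level; ours, on the data set's geometries, are the bond orders and charges, at B3LYP-D3(BJ)/def2-SVP.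

The solution begins with the drawn structures. In the reactant, the imine carbon C6 bears the carboxyl carbon C3 on one side and a methylene group on the other, and that methylene group bears the aldehyde carbon C8 with its oxygen O5. In the product, C6, the methylene carbon and C8 make up a ring of three carbons, O5 sits on C8 as a single-bonded oxygen, and C3 is attached to O5. Three bonds are therefore redrawn: C6-C8 forms, C3-O5 forms, and C3-C6 breaks. The aldehyde bond C8-O5 drops to a single bond. The four atoms C6, C8, O5 and C3 are joined in a cycle by these four bonds, so the reacting atoms form a ring of four atoms at the saddle point, and the carboxyl group is handed from carbon to oxygen across that ring.

What does the geometry of this ring look like? The calculation gives lengths of 1.74 Å for C6-C8 and 1.90 Å for C3-O5 and 2.12 Å for C3-C6 at the transition state.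

How far has each bond changed in this one picture? For that a measure is needed: the charges are IAO charges and the bond orders are of Wiberg's kind, in the IAO basis, at B3LYP-D3(BJ)/def2-SVP on the data set's geometries. For the ring-closing bond the calculation gives a bond order of 0.51 for C6-C8 at the transition state, and for the bond to oxygen a bond order of 0.31 for C3-O5. The bond that is given up shows a bond order of 0.25 for C3-C6, and the former carbonyl bond shows a bond order of 1.18 for C8-O5. Counted as shares of each bond's own change, C6-C8 stands at 51% of its change in bond order, and C3-O5 stands at 29% of its change in bond order. On the question of the two new bonds: at the transition state, C3-O5 is less advanced than C6-C8.

Where does the saddle point stand between the two sides? On average, the three forming and breaking bonds have made 51% of their change in bond order on average at the transition state, and this is a central transition state.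

What does it cost to reach a four-membered arrangement in which a carbon-carbon bond is given up? The calculation gives a 101.7 kcal/mol barrier in electronic energy at B3LYP-D3/TZVP in the gas phase (above the reactant as the data set optimised it on its own). How do the two sides compare in energy? The calculation yields a reaction energy in electronic energy at B3LYP-D3/TZVP in the gas phase (between the molecules of the two sides, each as the data set optimised it on its own) that comes to 28.6 kcal/mol. For the back reaction it gives a reverse barrier of 73.2 kcal/mol in electronic energy at B3LYP-D3/TZVP in the gas phase (above the product as the data set optimised it on its own).

The answer: a barrier of 101.7 kcal/mol in electronic energy at B3LYP-D3/TZVP in the gas phase (above the reactant as the data set optimised it on its own); C6-C8 further along than C3-O5 at the transition state.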